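Let us put the step on the board: `COC(=O)[C:6]1=[CH:3]C[CH:1]=[CH:4]1.c1coc([CH:7]=[O:2])n1>>COC(=O)[C:6]1=[CH:4][C@H:1]2C[C@@H:3]1[C@H:7](c1ncco1)[O:2]2`. The ester group stands on C6, which is bonded directly to C3, one of the two carbons that receive a new bond. The other, C1, carries a hydrogen and is joined to C3 through the ring methylene, and its neighbour C4 closes the five-membered ring back to C6. On the other partner, C7 is the aldehyde carbon. It carries a hydrogen and the oxazole ring, attached through the ring carbon that lies between the ring oxygen and the ring nitrogen. O2 is the carbonyl oxygen.

As drawn, from left to right, this step is a hetero-Diels-Alder reaction of a diene with a heterodienophile.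

Reading the drawings, C3-C7 and C1-O2 are the two bonds that form. C7-O2 drops to a single bond, as do C3-C6 and C4-C1, while C6-C4 rises to a double bond. At the transition state the reacting atoms form a ring of six atoms, and its shape is exo.

So what do we write on the board when someone asks for the barrier? Which number do we mean, and how far does it move when we change what we count?

We begin with our convention: unless something else is named, an energy here is an electronic energy at ωB97M-V/def2-TZVP on geometries from B3LYP-D3(BJ)/def2-SVP in the gas phase and a barrier is counted from the separated molecules. The calculation gives a 19.2 kcal/mol barrier above the separated molecules, in electronic energy at ωB97M-V/def2-TZVP//B3LYP-D3(BJ)/def2-SVP in the gas phase.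

Now we go through the kinds of energy. Zero-point energy is the vibrational energy that a molecule keeps even in its lowest state. With that term included, we reach a 21.0 kcal/mol barrier above the separated molecules, in electronic energy with zero-point energy at ωB97M-V/def2-TZVP//B3LYP-D3(BJ)/def2-SVP in the gas phase. Enthalpy brings us to a 20.3 kcal/mol barrier above the separated molecules, in enthalpy at ωB97M-V/def2-TZVP//B3LYP-D3(BJ)/def2-SVP in the gas phase. The free energy comes next, and the harmonic treatment has a 34.2 kcal/mol barrier above the separated molecules, in free energy (harmonic, 1 atm) at ωB97M-V/def2-TZVP//B3LYP-D3(BJ)/def2-SVP in the gas phase. Handling the low modes differently, we write a 35.2 kcal/mol barrier above the separated molecules, in free energy (low modes after Grimme, 1 atm) at ωB97M-V/def2-TZVP//B3LYP-D3(BJ)/def2-SVP in the gas phase. On the other standard state, the two treatments stand at a 32.3 kcal/mol barrier above the separated molecules, in free energy (harmonic, 1 M) at ωB97M-V/def2-TZVP//B3LYP-D3(BJ)/def2-SVP in the gas phase and a 33.3 kcal/mol barrier above the separated molecules, in free energy (low modes after Grimme, 1 M) at ωB97M-V/def2-TZVP//B3LYP-D3(BJ)/def2-SVP in the gas phase.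

What happens if we keep the geometries and change the level? Here, keeping the structures of the saddle point and of the minima on both sides as B3LYP-D3(BJ)/def2-SVP gave them, the barrier in electronic energy above the separated molecules in the gas phase is 15.9 kcal/mol at B3LYP-D3(BJ)/def2-SVP, 20.2 kcal/mol at M06-2X/def2-TZVP, 12.6 kcal/mol at PBE0-D3(BJ)/def2-SVP, 18.3 kcal/mol at ωB97X-D/def2-SVP and 19.2 kcal/mol at ωB97M-V/def2-TZVP. Now we compare each with the level that supplied the geometries. For the first of them, from B3LYP-D3(BJ)/def2-SVP to M06-2X/def2-TZVP//B3LYP-D3(BJ)/def2-SVP the barrier, counted from the separated molecules, rises by 4.3 kcal/mol; both barriers are in electronic energy in the gas phase. Turning to the next, from B3LYP-D3(BJ)/def2-SVP to PBE0-D3(BJ)/def2-SVP//B3LYP-D3(BJ)/def2-SVP the barrier, counted from the separated molecules, falls by 3.3 kcal/mol; both barriers are in electronic energy in the gas phase. For the third, from B3LYP-D3(BJ)/def2-SVP to ωB97X-D/def2-SVP//B3LYP-D3(BJ)/def2-SVP the barrier, counted from the separated molecules, rises by 2.4 kcal/mol; both barriers are in electronic energy in the gas phase.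

Then we bring in the continuum models. In the polar case on our board, the barrier, counted from the separated molecules, moves by 0.8 kcal/mol on the way from the gas phase into a conductor-like polarizable continuum model of acetonitrile, at B3LYP-D3(BJ)/def2-SVP, in electronic energy: the two values count as about the same. Changing the solvent, the barrier, counted from the separated molecules, moves by 0.4 kcal/mol on the way from the gas phase into a conductor-like polarizable continuum model of toluene, at B3LYP-D3(BJ)/def2-SVP, in electronic energy: the two values count as about the same. With the other model of that solvent, the barrier, counted from the separated molecules, rises by 1.2 kcal/mol on the way from the gas phase into the SMD (solvation model based on density) continuum model of toluene, at B3LYP-D3(BJ)/def2-SVP, in electronic energy.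

And where does the step lead? The geometry's own level shows a -1.2 kcal/mol reaction energy between the minima at the two ends of the path, in electronic energy at B3LYP-D3(BJ)/def2-SVP in the gas phase. The step ends with a -7.4 kcal/mol reaction energy between the minima at the two ends of the path, in electronic energy at ωB97M-V/def2-TZVP//B3LYP-D3(BJ)/def2-SVP in the gas phase.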